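`COC(=O)[C@@:4]12[C@](C)(CO)C[C@@H:9]([CH:8]=[CH:5]1)[O:1][C:7]2=O`

The bonds to look at are C4-C7 and C9-O1, in this reaction: `COC(=O)[C@@:4]12[C@](C)(CO)C[C@@H:9]([CH:8]=[CH:5]1)[O:1][C:7]2=O>>COC(=O)[C:4]1=[CH:5][CH:8]=[CH:9]C[C@@]1(C)CO.O=[C:7]=[O:1]`. The step drawn here, read from left to right, is a retro-Diels-Alder loss of carbon dioxide from the bicyclic adduct of a 2-pyrone and an alkene.

C4-C7 and C9-O1 both break, and no bond joins two atoms that were apart on the left. The reactant is a single molecule with two bridgehead carbons, C4 and C9, linked by three bridges of two atoms each. One bridge is the double bond between C5 and C8. A second is the cyclic ester link: C7, which carries a carbonyl oxygen, bonded to O1. The third is all carbon: a methylene group on C9, then a carbon bearing a methyl and a hydroxymethyl group, and that carbon is bonded to C4. Each ring of the bicycle counts six atoms. C4 has four carbon neighbours and no hydrogen: C5, C7, the carbonyl carbon of a methyl ester group, and the carbon with the methyl and hydroxymethyl groups. C9 bears one hydrogen beside C8, O1 and the methylene carbon. Both are drawn as stereocentres.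

The right side has two molecules. The small one is carbon dioxide, made up of C7, O1 and the carbonyl oxygen, and O1-C7 rises to a double bond. The large one is a six-membered carbon ring. In it, C4-C5 rises to a double bond, C8-C9 rises to a double bond, and C5-C8 drops to a single bond. These two ring double bonds make up a conjugated diene, with the methyl ester group on C4 at one end. Neither C4 nor C9 has a stereo mark on this side.

The comparison is of electronic energies in the gas phase; the two levels differ in how the energy is computed, not in the structures: the geometries are those of B3LYP-D3(BJ)/def2-SVP; by reaction energy is meant the difference between the separate, relaxed molecules of the two sides. This step's reaction energy is -7.9 kcal/mol at B3LYP-D3(BJ)/def2-SVP and -6.2 kcal/mol at ωB97M-V/def2-TZVP; the shift is +1.7 kcal/mol. For this class (384 counted steps), the shift has its median at +1.5 kcal/mol; +0.7 kcal/mol to +2.7 kcal/mol holds eight of ten; among those counted, this step lies inside that span. On a further step of the class, the estimate of the reaction energy at ωB97M-V/def2-TZVP is the value at B3LYP-D3(BJ)/def2-SVP plus 1.5 kcal/mol, allowing 1.2 kcal/mol (how far that span reaches from its median); the margin tells how well the one level can stand in for the other in this class, not how accurate either is. Applied to this step, the rule turns -7.9 kcal/mol into -6.4 kcal/mol (plus 1.5 kcal/mol), where ωB97M-V/def2-TZVP gives -6.2 kcal/mol; the difference, 0.2 kcal/mol, is inside the margin.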